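I start where a chemist starts, at the reactant end of the path, with every bond of the starting material in place. The reaction as drawn is `C[C@@]1(S(C)(=O)=O)C[C@@H:9]2[N:5]=[N:4][C@H:2]1[CH:1]=[N:7]2>>C[C@@]1(S(C)(=O)=O)C[CH:9]=[N:7][CH:1]=[CH:2]1.[N:4]#[N:5]`. As drawn, from left to right, this step is a retro-Diels-Alder loss of dinitrogen from the bicyclic adduct of an azine and an alkene.

Read the left-hand structure atom by atom. C2 and C9 are the two bridgehead carbons, each with one hydrogen, and three bridges of two atoms run between them. One bridge is the nitrogen pair: N4 is bonded to C2, N5 is bonded to C9, and a double bond joins N4 and N5. Another bridge is C1 and N7: C1 is bonded to C2, N7 is bonded to C9, and a carbon-nitrogen double bond joins them. The third bridge is all carbon: a quaternary carbon on C2 and a methylene on C9. That quaternary carbon carries a methyl group and a methylsulfonyl group, and both groups appear unchanged on the right-hand side.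

Now compare the two sides. Two bonds must break, C2-N4 and N5-C9, and no bond forms as drawn. The nitrogen pair leaves as `[N:4]#[N:5]`, and N4-N5 goes from a double bond to a triple bond. What stays behind is `C[C@]1(S(C)(=O)=O)[CH:2]=[CH:1][N:7]=[CH:9]C1`. It is a six-membered ring. Walking round it from the quaternary carbon we meet the methylene, C9, N7, C1 and C2. In that ring C9-N7 rises to a double bond, C2-C1 rises to a double bond, and N7-C1 drops to a single bond. So the carbon-nitrogen double bond of the reactant has changed place, and a new carbon-carbon double bond stands next to the quaternary carbon.

What does a chemist want to know here? How high is the top of the path between these two structures? Where along the path does that top lie? Where does each of the two breaking bonds pass the middle of its change? And how much energy separates the two ends?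

What follows is electronic energy at B3LYP-D3(BJ)/def2-SVP in the gas phase wherever nothing else is named, with each barrier counted from the minimum at the reactant end of the path. By bond order is meant the Wiberg bond order in the IAO basis, by charge the IAO charge.

Begin with the two carbon-nitrogen bonds that have to go: at 3% of the stretch of the path in which the bonds change the electronic energy at B3LYP-D3(BJ)/def2-SVP in the gas phase is 1.9 kcal/mol above the minimum at the reactant end of the path, with C2-N4 at 1.61 Å (bond order 0.86), N5-C9 at 1.55 Å (0.88).

Next comes the top of the path. The transition state comes at 27% of the stretch of the path in which the bonds change. Judged by how far the bond changes have come, the transition state is early. The path runs in one stage. The height of that top is a 7.7 kcal/mol barrier in electronic energy above the minimum at the reactant end of the path at B3LYP-D3(BJ)/def2-SVP in the gas phase. Beside it stands an 11.2 kcal/mol barrier in electronic energy above the minimum at the reactant end of the path at ωB97M-V/def2-TZVP//B3LYP-D3(BJ)/def2-SVP in the gas phase.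

Now take the two breaking bonds each on its own. C2-N4 reaches half of its change at 33% of the stretch of the path in which the bonds change, and N5-C9 reaches half of its change at 37% of that stretch.

Look at the same two bonds once more, further along the path, and at the energy of the molecule there. At 52% of the stretch of the path in which the bonds change the electronic energy at B3LYP-D3(BJ)/def2-SVP in the gas phase is 0.7 kcal/mol below the minimum at the reactant end of the path, with C2-N4 at 2.12 Å (bond order 0.24), N5-C9 at 2.03 Å (0.27).

The point at 52% of that stretch is not the path's end: its energy stands 36.2 kcal/mol above the minimum at the product end of the path. For the whole step the calculation gives a -36.9 kcal/mol reaction energy in electronic energy between the minima at the two ends of the path at B3LYP-D3(BJ)/def2-SVP in the gas phase.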